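`C[C@@H:1]1[CH:8]=[C:5](Oc2ccccc2)[CH2:4][N:6]=[N:3]1`

The bonds at stake are C1-N3, C4-N6, C1-C8, C5-C4, C8-C5 and N6-N3, in the step `C[C@@H:1]1[CH:8]=[C:5](Oc2ccccc2)[CH2:4][N:6]=[N:3]1>>C/[CH:1]=[CH:8]/[C:5](Oc1ccccc1)=[CH2:4].[N:6]#[N:3]`. The reactant, `C[C@@H:1]1[CH:8]=[C:5](Oc2ccccc2)[CH2:4][N:6]=[N:3]1`, is a six-membered ring: N3 and N6 are neighbours in it, and the carbon chain C1, C8, C5, C4 closes the other side. C1 is a stereocentre and carries a methyl group, C5 carries the phenoxy group, and C4 is a methylene carbon. Two bonds break, C1-N3 and C4-N6, and no atoms become newly joined. These two bonds are the only links between the nitrogen pair and the carbon chain. Their loss leaves two molecules, `C=C(/C=C/C)Oc1ccccc1` and `N#N`.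

The other four bonds stay in place and change their order. As drawn, C1-C8 and C5-C4 rise to double bonds, C8-C5 drops to a single bond, and the double bond N6-N3 becomes the triple bond of dinitrogen. The four carbons C1, C8, C5 and C4 make up the chain of the diene, in which C1-C8 is drawn with the methyl group and C5 on opposite sides of the double bond. The stereocentre at C1 is gone in that structure. The methyl group stays on C1 and the phenoxy group stays on C5.

The step drawn here, read from left to right, is a retro-Diels-Alder loss of dinitrogen from a 3,6-dihydropyridazine to a diene.

The two sides of the ring differ. C1-N3 ties nitrogen to the carbon with the methyl group, whereas C4-N6 ties nitrogen to a methylene carbon beside the carbon with the phenoxy group. That leaves several questions open. How high is the climb? Where along the path does the transition state lie? And do C1-N3 and C4-N6 change together, or one after the other?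

To follow the path, the energies and the bond data need a common footing. The level is B3LYP-D3(BJ)/def2-SVP in the gas phase and the energies are given in electronic energy, unless something else is named; a barrier is counted from the minimum at the reactant end of the path. The charges are IAO charges and the bond orders are of Wiberg's kind, in the IAO basis.

The search starts at the top of the climb. The transition state comes at 26% of the stretch of the path in which the bonds change. Judged by how far the bond changes have come, the transition state is early. What there is to look at in the molecule at that place are the two carbon-nitrogen bonds of the ring. 26% into the stretch of the path in which the bonds change, the electronic energy at B3LYP-D3(BJ)/def2-SVP in the gas phase stands at 8.7 kcal/mol above the minimum at the reactant end of the path; C1-N3 is 1.83 Å long (bond order 0.57), C4-N6 is 1.82 Å long (0.60). The climb comes out as a barrier of 8.7 kcal/mol in electronic energy above the minimum at the reactant end of the path at B3LYP-D3(BJ)/def2-SVP in the gas phase, and beside it stands a barrier of 11.9 kcal/mol in electronic energy above the minimum at the reactant end of the path at ωB97M-V/def2-TZVP//B3LYP-D3(BJ)/def2-SVP in the gas phase.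

Now the two breaking bonds, compared with each other. C1-N3 and C4-N6 are about equally far along at the transition state. Along the path C1-N3 and C4-N6 change together. And where along the stretch does each bond stand at the middle of its change? C1-N3 reaches half of its change at 34% of the stretch of the path in which the bonds change, and C4-N6 reaches half of its change at 35% of that stretch. How many stages does the path have? The path has a single stage.

The next place to look is close to the limit of the stretch, at the same two bonds, where the carbon chain and the nitrogen pair are to be compared once more. 98% into the stretch of the path in which the bonds change, the electronic energy at B3LYP-D3(BJ)/def2-SVP in the gas phase stands at 22.1 kcal/mol below the minimum at the reactant end of the path; C1-N3 is 2.51 Å long (bond order 0.05), C4-N6 is 2.55 Å long (0.05). At 98% of that stretch the path is not yet at its end: the energy there lies 12.0 kcal/mol above the minimum at the product end of the path. The step carries a -34.1 kcal/mol reaction energy in electronic energy between the minima at the two ends of the path at B3LYP-D3(BJ)/def2-SVP in the gas phase.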